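Reading the groups off `C[C:2]1(C)[S:5][CH:9]=[CH:6][CH:3]=[C:7]1C1CC1>>C[C:2](C)=[C:7](C1CC1)/[CH:3]=[CH:6]\[CH:9]=[S:5]`: C2 carries two methyl groups and no hydrogen, and its ring neighbours are S5 and C7. C7 bears a cyclopropyl group, S5 bears nothing beyond its two ring bonds, and C9, C6 and C3 each carry one hydrogen. As drawn, from left to right, this step is a six-electron ring opening of a 2H-thiopyran, in which the bond from sulfur to the saturated ring carbon breaks, to an open-chain thiocarbonyl compound with a cis middle double bond.

In `C[C:2]1(C)[S:5][CH:9]=[CH:6][CH:3]=[C:7]1C1CC1` the ring runs C2, S5, C9, C6, C3, C7, six atoms in all, with its two double bonds drawn at C6-C9 and C7-C3. S5-C2 breaks, which opens the ring. C7-C3 drops to a single bond, and C6-C9 drops to a single bond. The product `C[C:2](C)=[C:7](/[CH:3]=[CH:6]\[CH:9]=[S:5])C1CC1` is a chain with three new double bonds. S5-C9 rises to a double bond, and S5 is now terminal, bonded to C9 alone. C2-C7 rises to a double bond, and C2 is now a chain end bearing its two methyl groups. C3-C6 rises to a double bond in the middle of the chain.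

On geometries from B3LYP-D3(BJ)/def2-SVP throughout: electronic energies in the gas phase, with barriers from the reactant at its lowest located minimum. This step's barrier reads 23.8 kcal/mol at B3LYP-D3(BJ)/def2-SVP and 32.1 kcal/mol at ωB97M-V/def2-TZVP, a move by +8.3 kcal/mol. Computed alike, 290 steps of its class show a median move of +8.0 kcal/mol; eight of ten moves range from +7.2 kcal/mol to +8.5 kcal/mol: this step lies inside that span. Take what B3LYP-D3(BJ)/def2-SVP gives for the barrier of a next step computed alike, add the class's median, and the result estimates the ωB97M-V/def2-TZVP barrier within an allowance of 0.8 kcal/mol: for eight of ten or more of the counted steps the allowance was enough. The bare distance between this step's two barriers is 8.3 kcal/mol; adding the median gives 31.8 kcal/mol and leaves 0.3 kcal/mol: within the allowance. The 290 steps counted include this step.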